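`C=[C:5]=[C:7]=[C:9]([NH2:6])[CH3:4]`

What has to happen to the bonds? C4-C7 forms and C4-C9 breaks: the methyl carbon C4 leaves C9, the carbon that bears the amino nitrogen N6, and ends up on the neighbouring carbon C7. The reactant is `C=[C:5]=[C:7]=[C:9]([CH3:4])[NH2:6]`, a chain of cumulated double bonds ending in C9; with labels the step reads `C=[C:5]=[C:7]=[C:9]([NH2:6])[CH3:4]>>C=[C:5]=[C:7]([C-:9]=[NH2+:6])[CH3:4]`. In the product `C=[C:5]=[C:7]([CH3:4])[C-:9]=[NH2+:6]` the drawing puts a negative formal charge on C9 and a positive one on N6. C9-N6 rises to a double bond, and C9-C7 drops to a single bond. At the saddle point C4, C7 and C9 make up a three-membered ring of reacting atoms, while C9-N6 lies outside that ring.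

What must be known before any height is quoted? The saddle point and the minima on both sides of it were optimised at B3LYP-D3(BJ)/def2-SVP in the gas phase; every other level is a single point on those structures. The convention needs stating once: unless something else is named, an energy here is an electronic energy at B3LYP-D3(BJ)/def2-SVP in the gas phase, and a barrier is counted from the minimum at the reactant end of the path.

A barrier always belongs to some level. How much does the choice of level do to this one? For the first of the single-point levels, going from B3LYP-D3(BJ)/def2-SVP to B3LYP/def2-SVP//B3LYP-D3(BJ)/def2-SVP, in electronic energy in the gas phase, moves the barrier, counted from the minimum at the reactant end of the path, by 0.3 kcal/mol, which counts as about the same. What of the other level, with its own basis set? Here going from B3LYP-D3(BJ)/def2-SVP to M06-2X/def2-TZVP//B3LYP-D3(BJ)/def2-SVP, in electronic energy in the gas phase, moves the barrier, counted from the minimum at the reactant end of the path, by 0.8 kcal/mol, which counts as about the same.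

How high, then, is the climb for the methyl shift itself? For this saddle point, the barrier in electronic energy above the minimum at the reactant end of the path in the gas phase, always with the saddle point and the minima on both sides as optimised at B3LYP-D3(BJ)/def2-SVP, comes to 74.4 kcal/mol at B3LYP-D3(BJ)/def2-SVP, 74.7 kcal/mol at B3LYP/def2-SVP and 73.6 kcal/mol at M06-2X/def2-TZVP.

Where does the product end of the path lie relative to the reactant end? The geometry's own level yields a reaction energy of 26.9 kcal/mol in electronic energy between the minima at the two ends of the path at B3LYP-D3(BJ)/def2-SVP in the gas phase. The next set of single points gives a reaction energy of 27.5 kcal/mol in electronic energy between the minima at the two ends of the path at B3LYP/def2-SVP//B3LYP-D3(BJ)/def2-SVP in the gas phase. The remaining single points come out as a reaction energy of 25.4 kcal/mol in electronic energy between the minima at the two ends of the path at M06-2X/def2-TZVP//B3LYP-D3(BJ)/def2-SVP in the gas phase.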